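Which bonds change in the step `CC[N+:8](=[CH2:5])[O-:9].C/[N:1]=[CH:7]/CC(F)(F)F>>CC[N:8]1[CH2:5][N:1](C)[C@@H:7](CC(F)(F)F)[O:9]1`, and how high is its barrier?

In `CC[N+:8](=[CH2:5])[O-:9]` an ethyl group sits on N8, which carries the formal positive charge; N8 is double-bonded to C5, a methylene end with two hydrogens, and singly bonded to O9, which carries the formal negative charge. In `C/[N:1]=[CH:7]/CC(F)(F)F` a methyl group sits on N1, and C7, at the other end of the double bond, bears one hydrogen and a trifluoroethyl group. That chain runs from C7 through a methylene group to a carbon bearing three fluorine atoms.

The step drawn here, read from left to right, is a 1,3-dipolar cycloaddition of a nitrone to an imine.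

The reacting atoms of the nitrone are C5, N8 and O9, and those of the imine are N1 and C7. Two bonds form, and each joins one molecule to the other. C5-N1 is a new bond from the methylene carbon of the nitrone to the imine nitrogen. O9-C7 is a new bond from the nitrone oxygen to the imine carbon. C5-N8 drops to a single bond, and N1-C7 drops to a single bond. The formal charges on N8 and O9 are gone in the product, `CC[N:8]1[CH2:5][N:1](C)[C@@H:7](CC(F)(F)F)[O:9]1`. Its new five-membered ring runs through N8, C5, N1, C7 and O9. C5 is now a methylene group between two nitrogens, N1 bears its methyl group and N8 its ethyl group. C7 is now a drawn stereocentre, bonded to N1, O9, one hydrogen and the trifluoroethyl group.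

Geometries from B3LYP-D3(BJ)/def2-SVP; on them electronic energies in the gas phase, barriers from the separated molecules. +4.1 kcal/mol: by so much this step's barrier moves from B3LYP-D3(BJ)/def2-SVP, 4.6 kcal/mol, to ωB97M-V/def2-TZVP, 8.7 kcal/mol. Among the 56 steps of its class computed alike the median move is +3.3 kcal/mol; between +2.1 kcal/mol and +4.5 kcal/mol lie eight of ten: this step lies inside that span. What to allow for on a next step of this class computed alike: 1.2 kcal/mol around the barrier at B3LYP-D3(BJ)/def2-SVP with the class's median added, as in eight of ten or more of these steps. On this step itself 4.6 kcal/mol with the median added gives 7.9 kcal/mol, 0.8 kcal/mol from the 8.7 kcal/mol at ωB97M-V/def2-TZVP: within that allowance; without the median added the miss is 4.1 kcal/mol; this step is itself among the 56 steps counted.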